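What could the forecaster see? It had the structures, the bonds that change, the level and the medium. It had no number of the calculation. I write the reaction down: `C1C(C1)Cc1nnc2n1ccc(OCc1cccc(c1)-c1ccccc1)[c:7]2[Cl:3].C[S-:9]>>[Cl-:3].c1(-c2cccc(c2)COc2[c:7](c3n(cc2)c(CC2CC2)nn3)[S:9]C)ccccc1`.

As drawn, the step is an attack by an anionic nucleophile on an aromatic carbon that carries a halogen.

I read the drawing. The core is a six-membered ring fused to a five-membered ring. C7 carries Cl3 in the substrate. One neighbour of C7 bears an ether oxygen, and the other is a fusion carbon. S9 carries the negative charge in the methanethiolate. C7-S9 forms. Cl3-C7 breaks.

Now the forecaster's reasoning. The forecaster judged the ring to be only moderately activated. It reasoned that the fused triazole and the bridgehead nitrogen would withdraw electron density. It expected the charge of an addition adduct to lie mainly on ring carbons. It reasoned that the alkoxy group next to C7 would destabilize the transition state. It argued that no nitro-like acceptor could hold the charge. It expected no stable addition intermediate with chloride as a good leaving group. It expected bond formation and bond breaking to occur together at one transition state. It mistakenly thought the thiolate a relatively weak nucleophile because sulfur would stabilize its charge well; thiolates are in fact good nucleophiles. It inferred its barrier from these points. It expected C7-S9 to be somewhat longer than a normal aryl sulfide bond. It expected Cl3-C7 to be clearly stretched from its usual value.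

I turn to the calculation. A neural network potential named OrbMol v2 supplied both energies and geometries. For the energies, barriers start from the two partners' complex, as gas-phase free energy (298 K, 1 atm, Grimme's treatment of low modes), unless noted.

How high is the step? The calculation arrives at a barrier that comes to 26.6 kcal/mol. The blind forecast of 23.0 kcal/mol for the barrier came out 3.6 kcal/mol too low. The barrier belongs to a single starting conformer.

For the whole step I note a reaction energy that comes to -26.6 kcal/mol between the two end minima, where the products lie together as one complex.

Next, the two bonds. Charges and Wiberg bond orders come from GFN2-xTB. The saddle point has C7-S9 with a bond order of 0.49 at the saddle point, beside Cl3-C7 with a bond order of 0.94.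

I commit to one bond at a time. C7-S9 comes now. The product has C7-S9 at 1.76 Å at the product end of the path. The optimised saddle point has a C7-S9 length of 2.22 Å in the transition state. The forecast of 2.13 Å for C7-S9 was 0.09 Å too short.

Now Cl3-C7. The reactant has a Cl3-C7 distance of 1.72 Å at the start of the path. The saddle point shows Cl3-C7 at 1.77 Å in the transition structure. The guess of 2.08 Å for Cl3-C7 came out 0.31 Å too long. The potential was trained to match ωB97M-V/def2-TZVPD. A shift fitted to DFT on related steps lowered the energy of the saddle point by three tenths of a kcal/mol.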